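Bonds to make and break in `C[C:4](=[O:3])/[C:7](c1cccnc1)=[C:1](/C)[CH3:6]>>C/[C:4]([OH:3])=[C:7](\c1cccnc1)[C:1](C)=[CH2:6]`: H6-O3 forms and H6-C6 breaks.

As drawn, from left to right, this step is a [1,5] sigmatropic shift of hydrogen from a methyl group, cis to the carbonyl group, to the oxygen of an enone or enal, giving a dienol.

The reactant `C[C:4](=[O:3])[C:7](=[C:1](C)[CH3:6])c1cccnc1` is an open-chain enone: C4 is the carbonyl carbon, O3 is the carbonyl oxygen, and C7 and C1 are the two alkene carbons. H6 starts out on C6, one of the two methyl groups on C1. The product `[CH2:6]=[C:1](C)/[C:7](=[C:4](/C)[OH:3])c1cccnc1` is an open-chain dienol: O3 is now a hydroxyl oxygen holding the former H6, and C6 is a methylene end with two hydrogens left. The atoms O3, C4, C7, C1 and C6 make an unbranched chain of five, with H6 on one end in the reactant and on the other end in the product. C4-O3 drops to a single bond and C7-C4 rises to a double bond. C1-C7 drops to a single bond and C6-C1 rises to a double bond. Beyond the chain, C4 carries a methyl group, C7 a pyridine ring attached through the carbon meta to the ring nitrogen, and C1 its other methyl group. As drawn, the C7-C4 double bond of the product has the methyl group on C4 cis to the pyridine ring, which puts O3 cis to C1. One neutral molecule stands on each side, and no atom has a formal charge.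

Each reaction energy is the difference between the reactant and the product, each at its lowest located minimum: what the product side has, less what the reactant side has; geometries, harmonic frequencies and energies are all computed at B3LYP-D3(BJ)/def2-SVP in the gas phase; the class is one in which one molecule becomes another; 298.15 K, every species an ideal gas at 1 atm. For this step the calculation gives a reaction energy of 9.5 kcal/mol in electronic energy and of 11.3 kcal/mol in free energy: its correction is +1.8 kcal/mol. +1.3 kcal/mol is the entropy term by itself: with the count of molecules unchanged, translation carries over and rotation nearly so; the remaining +0.5 kcal/mol of the correction comes from zero-point energy and thermal enthalpy. Over all 14,077 computed steps in which one molecule becomes another, whatever their class, none larger than 26 non-hydrogen atoms, 0.0 kcal/mol is the median correction, and from -1.7 kcal/mol to +2.8 kcal/mol lie four in five; where no class is known, nothing is added to the electronic reaction energy; keep a margin of 2.8 kcal/mol. Within the class, over 153 counted steps, the correction has its median at +1.3 kcal/mol; +0.9 kcal/mol to +1.9 kcal/mol holds four of five; the step told here stands inside that range. The class's rule gives a further step's reaction energy in free energy as its electronic reaction energy plus 1.3 kcal/mol, give or take 0.6 kcal/mol, that range's farthest reach from its median; the two margins come from how far the corrections scatter; the error of the level itself is in neither. Worked on this step, the rule by the count of molecules keeps 9.5 kcal/mol; computed: 11.3 kcal/mol; 1.8 kcal/mol apart, inside the count's margin of 2.8 kcal/mol. With the class's median instead, 9.5 kcal/mol plus 1.3 kcal/mol makes 10.8 kcal/mol, 0.5 kcal/mol away from the computed 11.3 kcal/mol, inside the class's margin of 0.6 kcal/mol; of the two the class's rule lands nearer.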